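`C[C:5](C)(c1ccccc1Cl)[C:9](=[O:7])[N-:8][Cl:6]`

Let us start at the board with the anion as drawn. C9 is a carbonyl carbon bearing O7, and its other two neighbours are N8 and C5. N8 carries the formal negative charge and also holds Cl6. C5 carries two methyl groups and a chlorophenyl ring beside its bond to C9, and that ring bears a second chlorine ortho to C5.

We write the whole step out: `C[C:5](C)(c1ccccc1Cl)[C:9](=[O:7])[N-:8][Cl:6]>>C[C:5](C)(c1ccccc1Cl)[N:8]=[C:9]=[O:7].[Cl-:6]`.

The step drawn here, read from left to right, is a Hofmann rearrangement of an N-haloamide anion to an isocyanate and a halide ion.

Reading across, we see that C5-N8 forms, C5-C9 breaks and N8-Cl6 breaks, and the chlorine ends up as a free chloride ion. C9-N8 rises to a double bond. C5 therefore changes its partner from C9 to N8.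

How high is the saddle point of this change? Is that height a single number, or does it move when we change the kind of energy, the level or the medium? We need a convention to begin with. Unless something else is named, an energy here is an electronic energy at ωB97M-V/def2-TZVP on geometries from B3LYP-D3(BJ)/ma-def2-SVP (with p functions on hydrogen) in a conductor-like polarizable continuum model of water and a barrier is counted from the reactant at its lowest located minimum; the geometries were optimised in that medium too.

Counted that way, the step has a 23.3 kcal/mol barrier in electronic energy above the reactant at its lowest located minimum at ωB97M-V/def2-TZVP//B3LYP-D3(BJ)/ma-def2-SVP (with p functions on hydrogen) in a conductor-like polarizable continuum model of water.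

Now we take the kinds of energy one at a time, starting from that bare electronic value. With zero-point energy, the step has a 21.6 kcal/mol barrier in electronic energy with zero-point energy above the reactant at its lowest located minimum at ωB97M-V/def2-TZVP//B3LYP-D3(BJ)/ma-def2-SVP (with p functions on hydrogen) in a conductor-like polarizable continuum model of water. Enthalpy brings us to a 22.0 kcal/mol barrier in enthalpy above the reactant at its lowest located minimum at ωB97M-V/def2-TZVP//B3LYP-D3(BJ)/ma-def2-SVP (with p functions on hydrogen) in a conductor-like polarizable continuum model of water. Free energy takes us to a 20.8 kcal/mol barrier in free energy (harmonic, 1 atm) above the reactant at its lowest located minimum at ωB97M-V/def2-TZVP//B3LYP-D3(BJ)/ma-def2-SVP (with p functions on hydrogen) in a conductor-like polarizable continuum model of water.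

What about the soft vibrations? The treatment of low modes after Grimme places the entropy of each vibration between that of a harmonic oscillator and that of a free rotor, the closer to the rotor the softer the vibration, while zero-point energy and enthalpy stay harmonic. With that treatment we have a 21.1 kcal/mol barrier in free energy (low modes after Grimme, 1 atm) above the reactant at its lowest located minimum at ωB97M-V/def2-TZVP//B3LYP-D3(BJ)/ma-def2-SVP (with p functions on hydrogen) in a conductor-like polarizable continuum model of water.

The standard state comes next. Changing it, we arrive at a 20.8 kcal/mol barrier in free energy (harmonic, 1 M) above the reactant at its lowest located minimum at ωB97M-V/def2-TZVP//B3LYP-D3(BJ)/ma-def2-SVP (with p functions on hydrogen) in a conductor-like polarizable continuum model of water and a 21.1 kcal/mol barrier in free energy (low modes after Grimme, 1 M) above the reactant at its lowest located minimum at ωB97M-V/def2-TZVP//B3LYP-D3(BJ)/ma-def2-SVP (with p functions on hydrogen) in a conductor-like polarizable continuum model of water.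

Now we hold the geometries still and change only the electronic method. Side by side, the barrier in electronic energy above the reactant at its lowest located minimum in a conductor-like polarizable continuum model of water, always with the saddle point and the minima on both sides as optimised at B3LYP-D3(BJ)/ma-def2-SVP (with p functions on hydrogen), comes to 14.7 kcal/mol at B3LYP-D3(BJ)/ma-def2-SVP (with p functions on hydrogen), 15.8 kcal/mol at B3LYP-D3(BJ)/def2-TZVP, 23.3 kcal/mol at M06-2X/def2-TZVP, 20.6 kcal/mol at PBE0-D3(BJ)/def2-TZVP and 23.3 kcal/mol at ωB97M-V/def2-TZVP.

Then we turn to the surrounding continuum and ask how far the barrier moves when it is switched on. Going from the gas phase to a conductor-like polarizable continuum model of dichloromethane at B3LYP-D3(BJ)/ma-def2-SVP (with p functions on hydrogen), both on the geometries optimised in a conductor-like polarizable continuum model of water, in electronic energy, lowers the barrier, counted from the reactant at its lowest located minimum, by 4.3 kcal/mol. Next, going from the gas phase to a conductor-like polarizable continuum model of acetonitrile at B3LYP-D3(BJ)/ma-def2-SVP (with p functions on hydrogen), both on the geometries optimised in a conductor-like polarizable continuum model of water, in electronic energy, lowers the barrier, counted from the reactant at its lowest located minimum, by 5.1 kcal/mol. Finally, going from the gas phase to a conductor-like polarizable continuum model of water at B3LYP-D3(BJ)/ma-def2-SVP (with p functions on hydrogen), both on the geometries optimised in a conductor-like polarizable continuum model of water, in electronic energy, lowers the barrier, counted from the reactant at its lowest located minimum, by 5.3 kcal/mol.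

Where does the step lead?

The path shows a -38.4 kcal/mol reaction energy in electronic energy between the minima at the two ends of the path at ωB97M-V/def2-TZVP//B3LYP-D3(BJ)/ma-def2-SVP (with p functions on hydrogen) in a conductor-like polarizable continuum model of water.

It also shows a -46.7 kcal/mol reaction energy in electronic energy between the minima at the two ends of the path at B3LYP-D3(BJ)/ma-def2-SVP (with p functions on hydrogen) in a conductor-like polarizable continuum model of water.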